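What changes in this amine oxide, and between which atoms?

Start with the groups on the reacting atoms, as the reaction is drawn: `CCC[C@@H:5]([CH:4]=[CH2:9])[N+:1](C)(C)[O-:8]>>CCC/[CH:5]=[CH:4]/[CH2:9][O:8][N:1](C)C`.

The step drawn here, read from left to right, is a [2,3]-Meisenheimer rearrangement of an allylic amine oxide.

The reactant, `[CH2:9]=[CH:4][C@H:5](CCC)[N+:1](C)(C)[O-:8]`, has a nitrogen, N1, that bears two methyl groups, the oxygen O8 and the carbon C5. N1 carries a formal positive charge and O8 a formal negative charge. C5 is a stereocentre with one hydrogen, a propyl chain and a vinyl group. That vinyl group is made up of C4, the carbon bonded to C5, and the methylene end C9. In the product, `CCC/[CH:5]=[CH:4]/[CH2:9][O:8][N:1](C)C`, both formal charges are gone. The new bond C9-O8 forms between the oxygen and the methylene end, and C5-N1 breaks. C9-C4 drops to a single bond, and C4-C5 rises to a double bond. C5 is no longer a stereocentre: it bears the propyl chain, one hydrogen and the double bond to C4. Across that double bond, the propyl chain and C9 are drawn trans.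

The geometries are those optimised in the gas phase, and a solvent model enters by single-point energies on them; the barriers told here are electronic energies, all at B3LYP-D3(BJ)/def2-SVP; each barrier stands above the reactant at its lowest located minimum. For this step a barrier of 10.5 kcal/mol in the gas phase stands beside one of 14.7 kcal/mol in a conductor-like polarizable continuum model of acetonitrile, and the shift is +4.2 kcal/mol. Looking at all 91 counted steps of this class, the same change of medium shifts the barrier by +4.3 kcal/mol in the median, and by +2.1 kcal/mol to +5.6 kcal/mol in eight of ten; this step is one of the counted; it lies within that span. When a further step of the class is taken up, add 4.3 kcal/mol to its barrier in the gas phase to estimate the one in the conductor-like model of acetonitrile; that estimate has a margin of 2.2 kcal/mol, the span's greatest distance from the median; the margin is as wide as the shift scatters in the class and says nothing of a model's accuracy; at 2.2 kcal/mol the margin is over half of the median's 4.3 kcal/mol: the rule says which way the barrier shifts rather than how far. Worked through for this step, 10.5 kcal/mol plus 4.3 kcal/mol equals 14.8 kcal/mol; computed in the conductor-like model of acetonitrile, the barrier is 14.7 kcal/mol; the gap, 0.1 kcal/mol, lies inside the margin; had nothing been added, 4.2 kcal/mol would lie between the two. On the same geometries the more reliable ωB97M-V/def2-TZVP gives this step a gas-phase barrier of 21.1 kcal/mol.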